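In `CC[CH:1]=[N+:3]=[N-:8]` the carbon C1 carries an ethyl group and one hydrogen and is joined by a double bond to N3, which bears a formal positive charge; N3 is in turn joined by a double bond to the terminal nitrogen N8, which bears a formal negative charge. In `C[C:5](C)=[N:4]CC#N` the carbon C5 carries two methyl groups and no hydrogen and is joined by a double bond to N4, and N4 bears a methylene group that ends in a cyano group. The reaction as drawn is `CC[CH:1]=[N+:3]=[N-:8].C[C:5](C)=[N:4]CC#N>>CC[C@@H:1]1[N:3]=[N:8][N:4](CC#N)[C:5]1(C)C`. As drawn, from left to right, this step is a 1,3-dipolar cycloaddition of a diazo compound to an imine.

The reacting atoms are C1, N3 and N8 in the diazo compound and C5 and N4 in the imine. Two bonds form, and each joins one end of the three-atom diazo unit to one end of the carbon-nitrogen double bond: C1-C5 joins the two carbons, and N8-N4 joins the terminal nitrogen of the diazo unit to the imine nitrogen. C1-N3 drops to a single bond, and C5-N4 drops to a single bond. The bond between N3 and N8 is drawn as a double bond on each side of the arrow. At the saddle point the reacting atoms C1, N3, N8, N4 and C5 form a ring of five atoms.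

The product carries no formal charges, and the two new bonds close a ring of five atoms in it. On that ring, C1 bears the ethyl group and its hydrogen in the configuration drawn, C5 bears its two methyl groups, and N4 bears the methylene group with its cyano group.

B3LYP-D3(BJ)/def2-SVP, gas phase, for energies, geometries and harmonic frequencies alike; in this class two molecules meet at the saddle point, and both barriers count from the separated molecules. Added here is the change in zero-point energy, the energy that a molecule's vibrations keep even at absolute zero. This reaction's barrier: 11.7 kcal/mol in electronic energy, 13.8 kcal/mol with zero-point energy; the correction is +2.1 kcal/mol. In the 54 reactions counted for this class the median correction is +1.7 kcal/mol, four in five from +1.2 kcal/mol to +2.1 kcal/mol. What to try on a further reaction of the class: add 1.7 kcal/mol, allow a margin of 0.5 kcal/mol; at least four cases in five stayed inside that. 11.7 kcal/mol plus 1.7 kcal/mol makes 13.4 kcal/mol; computed: 13.8 kcal/mol; the gap, 0.4 kcal/mol, lies inside the margin.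

How often such an estimate holds was counted on some computed cases of the class; for further cases it may hold less often.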